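A: Take the left side of `CO[C:3]1=[C:5](Cl)[C@@H:8]2CC[C@H:2]1[C:7]2=[O:1]>>CO[C:3]1=[CH:2]CC[CH:8]=[C:5]1Cl.[C-:7]#[O+:1]`. C7 is a ketone carbon, double-bonded to O1, and it bridges C2 and C8. C2 and C8 each carry one hydrogen, and a chain of two methylene groups links them as well. Next to C2 stands C3, which carries the methoxy group. Next to C8 stands C5, which carries the chlorine. C3 and C5 share a double bond.

B: And the right side?

A: C7 and O1 have left as carbon monoxide. The remaining molecule is a six-membered ring with two double bonds. Two bonds break, C8-C7 and C2-C7. C8-C5 rises to a double bond, C3-C2 rises to a double bond, and C5-C3 drops to a single bond. C7-O1 is drawn double on the left and triple on the right.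

A: As drawn, from left to right, this step is a cheletropic loss of carbon monoxide from a cyclic ketone to a diene.

B: What is open, then? How high does the saddle point stand above the reactant? How far does that number move between levels of theory on fixed geometries? And how far does it move in a continuum medium?

A: Those questions need a common count. Barriers are counted from the reactant at its lowest located minimum; unless something else is named they are given in electronic energy, in the gas phase, at ωB97M-V/def2-TZVP//B3LYP-D3(BJ)/def2-SVP.

A: The loss of carbon monoxide faces a 38.0 kcal/mol barrier in electronic energy above the reactant at its lowest located minimum at ωB97M-V/def2-TZVP//B3LYP-D3(BJ)/def2-SVP in the gas phase.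

B: Same saddle point, same geometries, other levels?

A: On the geometries optimised at B3LYP-D3(BJ)/def2-SVP, the saddle point's and those of the minima on both sides, the barrier in electronic energy above the reactant at its lowest located minimum in the gas phase comes to 35.5 kcal/mol at B3LYP-D3(BJ)/def2-SVP, 33.5 kcal/mol at B3LYP/6-31G(d), 36.5 kcal/mol at M06-2X/6-31G(d), 42.1 kcal/mol at PBE0-D3(BJ)/def2-SVP and 38.0 kcal/mol at ωB97M-V/def2-TZVP.

B: Now each one against the level of the geometries themselves.

A: In electronic energy in the gas phase, the change from B3LYP-D3(BJ)/def2-SVP to B3LYP/6-31G(d)//B3LYP-D3(BJ)/def2-SVP lowers the barrier, counted from the reactant at its lowest located minimum, by 2.0 kcal/mol.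

B: The next one?

A: In electronic energy in the gas phase, the change from B3LYP-D3(BJ)/def2-SVP to M06-2X/6-31G(d)//B3LYP-D3(BJ)/def2-SVP moves the barrier, counted from the reactant at its lowest located minimum, by 1.0 kcal/mol, which counts as about the same.

B: And the third?

A: In electronic energy in the gas phase, the change from B3LYP-D3(BJ)/def2-SVP to PBE0-D3(BJ)/def2-SVP//B3LYP-D3(BJ)/def2-SVP raises the barrier, counted from the reactant at its lowest located minimum, by 6.6 kcal/mol.

B: The medium comes last. What do the continuum models do to the barrier?

A: Going from the gas phase to a conductor-like polarizable continuum model of acetonitrile at B3LYP-D3(BJ)/def2-SVP, in electronic energy, moves the barrier, counted from the reactant at its lowest located minimum, by 0.3 kcal/mol, which counts as about the same.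

B: And the second model for that solvent?

A: Going from the gas phase to the SMD (solvation model based on density) continuum model of acetonitrile at B3LYP-D3(BJ)/def2-SVP, in electronic energy, raises the barrier, counted from the reactant at its lowest located minimum, by 1.4 kcal/mol.

B: The other solvent?

A: Going from the gas phase to a conductor-like polarizable continuum model of toluene at B3LYP-D3(BJ)/def2-SVP, in electronic energy, moves the barrier, counted from the reactant at its lowest located minimum, by 0.2 kcal/mol, which counts as about the same.

B: Its second model?

A: Going from the gas phase to the SMD (solvation model based on density) continuum model of toluene at B3LYP-D3(BJ)/def2-SVP, in electronic energy, raises the barrier, counted from the reactant at its lowest located minimum, by 1.5 kcal/mol.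

B: Where does the step lead?

A: The path shows a reaction energy in electronic energy between the minima at the two ends of the path at B3LYP-D3(BJ)/def2-SVP in the gas phase that comes to 4.1 kcal/mol. The step has a reaction energy in electronic energy between the minima at the two ends of the path at ωB97M-V/def2-TZVP//B3LYP-D3(BJ)/def2-SVP in the gas phase that comes to 2.3 kcal/mol.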